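`C=C/[CH:6]=[N+:8](/C)[CH2-:4].C[C:3]#[C:1]c1ccoc1`

I begin with what stays fixed. Both reactions use the same partner, `C=C/[CH:6]=[N+:8](\[CH2-:4])C`. Its C4 is a methylene end, its C6 carries a vinyl group, and N8 links the two and bears a methyl group. Both also use a triple bond C1-C3 with a methyl group on C3. I write out one case in full: `C=C/[CH:6]=[N+:8](/C)[CH2-:4].C[C:3]#[C:1]c1ccoc1>>C=C[C@H:6]1[N:8](C)[CH2:4][C:3](C)=[C:1]1c1ccoc1`. Now I read the drawing. C6 bonds to C1. C4 bonds to C3. Two bonds form and a five-membered ring closes. C6-N8 drops to a single bond. The triple bond C1-C3 ends as a double bond.

Now the one change. One partner is `C[C:3]#[C:1]c1ccoc1`, the other `C[C:3]#[C:1]C(F)F`. The group on C1 is 3-furyl in one member and difluoromethyl in the other. C1 gains a bond in this step. The varied group sits directly on a reacting atom. I have three questions. What happens to the barrier? Which of the two new bonds shows the change at the transition state? Where does the charge on the two triple-bond carbons go?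

The barrier comes up now. I fix the terms: the level is ωB97M-V/def2-TZVP//B3LYP-D3(BJ)/def2-SVP in the gas phase, the energies are given in electronic energy and a barrier is counted from the complex of the two partners, unless something else is named. On that footing, from the 3-furyl member to the difluoromethyl member the barrier in electronic energy above the complex of the two partners at ωB97M-V/def2-TZVP//B3LYP-D3(BJ)/def2-SVP in the gas phase goes down by 2.5 kcal/mol, from 8.0 kcal/mol to 5.5 kcal/mol.

I turn to the transition states. For the bonds and charges, the charges are IAO charges and the bond orders are of Wiberg's kind, in the IAO basis, at B3LYP-D3(BJ)/def2-SVP. The group sits on C1. I start with C6-C1. In the calculation, C6-C1 at the transition state of the difluoromethyl member, 2.58 Å, is shorter than that bond at the transition state of the 3-furyl member, 2.83 Å. Then I take the other new bond, C4-C3. Here C4-C3 at the transition state of the 3-furyl member, 2.29 Å, is shorter than that bond at the transition state of the difluoromethyl member, 2.35 Å.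

How do the two new bonds stand inside each member? C6-C1 at the transition state of the 3-furyl member, 2.83 Å, is longer than C4-C3, 2.29 Å. Within that same structure, C4-C3 is further along than C6-C1 at the transition state of the 3-furyl member. I move to the other member. There C6-C1 at the transition state of the difluoromethyl member, 2.58 Å, is longer than C4-C3, 2.35 Å. And the place on the path? Here the transition state is early in both members.

Now the charges, beginning at the atom that carries the group. The charge on C1 at the transition state of the difluoromethyl member, -0.15 e, is more negative than that at the transition state of the 3-furyl member, -0.09 e. I step across to its neighbour. The charge on C3 at the transition state of the difluoromethyl member, -0.03 e, is more positive than that at the transition state of the 3-furyl member, -0.06 e. What about the partner's two reacting carbons? The two members are about the same in the charge on C6 and the charge on C4, all at the transition state.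

Where does the step end? The reaction energy in electronic energy between the minima at the two ends of the path at ωB97M-V/def2-TZVP//B3LYP-D3(BJ)/def2-SVP in the gas phase for the difluoromethyl member, -76.8 kcal/mol, is lower than that for the 3-furyl member, -75.0 kcal/mol.

One more pair of barriers deserves a look. One is a barrier for the 3-furyl member of 5.3 kcal/mol in electronic energy above the complex of the two partners at B3LYP-D3(BJ)/def2-SVP in the gas phase. The other is a barrier for the difluoromethyl member of 5.4 kcal/mol in electronic energy above the complex of the two partners at B3LYP-D3(BJ)/def2-SVP in the gas phase.

I come back to the group on C1 and the bond that forms there. Does the C6-C1 distance at the transition state go with the barrier in this pair?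

In this pair the lower barrier in electronic energy above the complex of the two partners at ωB97M-V/def2-TZVP//B3LYP-D3(BJ)/def2-SVP in the gas phase goes with the shorter C6-C1 distance at the transition state.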